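`[H]/[N:1]=[C:4](/[C:8](N)=[N:9]/N)[NH:6]C`

Which bonds between N6, N9 and C4 have to be made and broken? Look at the reaction: `[H]/[N:1]=[C:4](/[C:8](N)=[N:9]/N)[NH:6]C>>C[NH:6][N:9](N)[C:8](N)=[C:4]=[NH:1]`. This step is classed by the bonds that change in it: a nitrogen-nitrogen bond forms, a carbon-nitrogen bond breaks, a carbon-carbon single bond becomes a double bond and a carbon-nitrogen double bond becomes a single bond; the other members are steps that start from one molecule, taken from a public data set and computed anew, that share this pattern. Of a structure only the changing bonds, and which of them have an atom in common, decide on membership; 9 non-hydrogen atoms is the largest member's size.

Start with the reactant: what is it built on? Two carbons, C4 and C8, joined by a single bond. C4 carries N1 by a double bond and N6 by a single bond. N1 bears one hydrogen, and N6 bears a methyl group and one hydrogen. C8 carries an amino group and stands double-bonded to N9, and N9 bears an amino group of its own. What has to happen at N6? N6-C4 breaks and N6-N9 forms in the same step. And what about C8 and its neighbours? C8-C4 rises to a double bond, and C8-N9 drops to a single bond. Where do you find the reacting atoms at the saddle point? N6, C4, C8 and N9 form a ring there, and N1 lies outside it. What is new in the product? C4 now has two partners, C8 and N1, each by a double bond, and N9 has three, N6, C8 and its amino group, each by a single bond.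

In this class one molecule passes through the saddle point; level, geometries and harmonic frequencies: B3LYP-D3(BJ)/def2-SVP, gas phase; both barriers count from the minimum at the reactant end of the path. The zero-point energy is the vibrational energy left at absolute zero; the saddle point's share less the starting point's is added to the electronic barrier. This step's barrier goes from 96.8 kcal/mol in electronic energy to 94.3 kcal/mol with zero-point energy: by -2.5 kcal/mol. 56 steps of the class are counted: their median correction is -2.1 kcal/mol, and four of five run from -2.8 kcal/mol to -1.5 kcal/mol; this step's correction lies inside that range. Taking 2.1 kcal/mol off the electronic barrier of each of these steps gave the one with zero-point energy to within 0.7 kcal/mol in at least four cases in five: the margin to keep. Checked on this step itself: 94.7 kcal/mol from the rule, 94.3 kcal/mol from the calculation, a distance of 0.4 kcal/mol, inside the margin.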